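Start with the drawing and ask what it actually shows: `C[n:5]1[n:2][n:4][c:7](-c2ccccc2C(F)(F)F)[n:6]1>>C[N-:5][N+:6]#[C:7]c1ccccc1C(F)(F)F.[N:2]#[N:4]`. The ring has five atoms. A methyl group stands on N5, and C7 carries a phenyl ring with a trifluoromethyl group at its ortho position. N2, N4 and N6 carry no substituent. As drawn, from left to right, this step is a loss of dinitrogen from a 2,5-disubstituted tetrazole to a nitrile imine. Two bonds break, C7-N4 and N5-N2, so N2 and N4 leave as the dinitrogen `N#N`. N5, N6 and C7 stay behind in `C[N-][N+]#Cc1ccccc1C(F)(F)F`.

What would such a step cost, and what would it return? The forecaster reasoned that the barrier would be paid for by giving up the stabilised ring. It also reasoned that the pi system would have to reorganise before the dinitrogen bond had formed. The aryl group on C7 should help by conjugating with the developing dipole. The methyl group on N5 was thought to give mild help to the negatively charged end. The trifluoromethyl group was thought to trim the aryl help slightly by twisting the ring. For the overall energy, the forecaster reasoned that the products would trade the ring for very stable dinitrogen plus a reactive dipole of high energy. It concluded that the step would be uphill in electronic energy.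

Before any number is trusted, what exactly does it count? Energies are given in electronic energy at ωB97M-V/def2-TZVP//B3LYP-D3(BJ)/def2-SVP in the gas phase, unless something else is named, and a barrier is counted from the reactant at its lowest located minimum. How high is the saddle point on that scale? The step has a barrier in electronic energy above the reactant at its lowest located minimum at ωB97M-V/def2-TZVP//B3LYP-D3(BJ)/def2-SVP in the gas phase that comes to 50.3 kcal/mol. The blind forecast of 41.0 kcal/mol for the barrier in electronic energy above the reactant at its lowest located minimum at ωB97M-V/def2-TZVP//B3LYP-D3(BJ)/def2-SVP in the gas phase lies 9.3 kcal/mol under the calculated value.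

That figure describes nuclei at rest, so what happens once the molecule vibrates? Zero-point energy is the vibrational energy that a molecule keeps even at absolute zero. Next comes a barrier in electronic energy with zero-point energy above the reactant at its lowest located minimum at ωB97M-V/def2-TZVP//B3LYP-D3(BJ)/def2-SVP in the gas phase that comes to 46.5 kcal/mol. The step then shows a barrier in enthalpy above the reactant at its lowest located minimum at ωB97M-V/def2-TZVP//B3LYP-D3(BJ)/def2-SVP in the gas phase that comes to 47.2 kcal/mol. And what of free energy? The harmonic treatment yields a barrier in free energy (harmonic, 1 atm) above the reactant at its lowest located minimum at ωB97M-V/def2-TZVP//B3LYP-D3(BJ)/def2-SVP in the gas phase that comes to 45.5 kcal/mol. Does the handling of the low modes matter? The calculation has a barrier in free energy (low modes after Grimme, 1 atm) above the reactant at its lowest located minimum at ωB97M-V/def2-TZVP//B3LYP-D3(BJ)/def2-SVP in the gas phase that comes to 45.8 kcal/mol. The standard state is the remaining thing to check. The harmonic treatment then gives a barrier in free energy (harmonic, 1 M) above the reactant at its lowest located minimum at ωB97M-V/def2-TZVP//B3LYP-D3(BJ)/def2-SVP in the gas phase that comes to 45.5 kcal/mol. The low-mode treatment gives a barrier in free energy (low modes after Grimme, 1 M) above the reactant at its lowest located minimum at ωB97M-V/def2-TZVP//B3LYP-D3(BJ)/def2-SVP in the gas phase that comes to 45.8 kcal/mol.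

Where does the step lead, and which reference does that answer depend on? The path shows a 20.7 kcal/mol reaction energy in electronic energy between the minima at the two ends of the path at B3LYP-D3(BJ)/def2-SVP in the gas phase. The same path has a 23.4 kcal/mol reaction energy in electronic energy between the minima at the two ends of the path at ωB97M-V/def2-TZVP//B3LYP-D3(BJ)/def2-SVP in the gas phase. The step shows a 25.0 kcal/mol reaction energy in electronic energy between the separate, relaxed molecules of the two sides at ωB97M-V/def2-TZVP//B3LYP-D3(BJ)/def2-SVP in the gas phase. The blind forecast of 26.0 kcal/mol for the reaction energy in electronic energy between the separate, relaxed molecules of the two sides at ωB97M-V/def2-TZVP//B3LYP-D3(BJ)/def2-SVP in the gas phase lies 1.0 kcal/mol over the calculated value and counts as a hit.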